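On seeing the structures, the forecaster thought of a formyl group that would shift from one carbon to another while a three-membered ring opens. Take a moment with the drawing yourself. The reactant is `[H]/N=[C:4]1\C[C@@H:7]1[C@@:9](C)(N)[CH:8]=O` and the product is `[H]/N=[C:4](\C/[CH:7]=[C:9](\C)N)[CH:8]=O`. In the reactant, C4 and C7 are two of the three atoms of the small ring, C4 carries the imine nitrogen, and C7 is bonded to C9. C9 in turn carries a methyl group, an amino group and the formyl carbon C8. What must change between the two drawings? C4-C7 breaks, C9-C8 breaks, C4-C8 forms, and C9-C7 rises to a double bond. The four reacting atoms make a ring of four at the transition state.

How did the forecaster get from there to a barrier? The forecaster reasoned that opening the small ring should make the stretching of the ring bond cheaper. It reasoned that the amino group would feed its lone pair into the nascent double bond as the formyl carbon departs. The forecaster thought that the imine would help its carbon to accept the incoming formyl carbon. Against all this, the forecaster argued that cleaving two single bonds at once in a tight four-centred arrangement should be costly, and its barrier was expected to reflect both sides of that balance.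

And the geometry? The forecaster pictured the formyl carbon roughly bridging its old and its new partner. Both of its bonds were expected to be considerably stretched, and the forming one was expected to be a little longer than the breaking one. Weighing the ring opening against the need to break two bonds, the forecaster judged that the transition state would be central.

Now turn to the calculated saddle point. The calculation gives 1.82 Å for C4-C7 and 1.65 Å for C9-C8 and 1.72 Å for C4-C8 at the transition state. You will want bond orders next, and a word on what they are: the bond orders are of Wiberg's kind, in the IAO basis and the charges are IAO charges, at B3LYP-D3(BJ)/def2-SVP on the data set's geometries. At the saddle point the calculation gives a bond order of 0.40 for C4-C7 at the transition state, a bond order of 0.75 for C9-C8 and a bond order of 0.63 for C4-C8. Beside these it gives a bond order of 1.07 for C9-C7. How far has each bond come? For the ring bond, C4-C7 stands at 60% of its change in bond order. Around the formyl carbon, C9-C8 stands at 20% of its change in bond order, and C4-C8 stands at 67% of its change in bond order. Over the whole set, the three forming and breaking bonds have made 49% of their change in bond order on average.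

Before you ask how high the saddle point stands, one convention: unless something else is named, an energy here is an electronic energy at B3LYP-D3/TZVP in the gas phase, and a barrier is counted from the reactant as the data set optimised it on its own. The saddle point and the energies, at B3LYP-D3/TZVP, come from the RGD1 data set, which assigned the saddle point to this reaction with a trained classifier and reports no path followed from it at a DFT level; ours, on the data set's geometries, are the bond orders and charges, at B3LYP-D3(BJ)/def2-SVP. The data set lists this step in the opposite direction: the side told here as the reactant is the one that it lists as the product, and the barrier told here is counted from the data set's own energies of the saddle point and of that side. The calculation gives a 60.2 kcal/mol barrier in electronic energy at B3LYP-D3/TZVP in the gas phase (above the reactant as the data set optimised it on its own). For the two sides it gives a reaction energy in electronic energy at B3LYP-D3/TZVP in the gas phase (between the molecules of the two sides, each as the data set optimised it on its own) that comes to -27.5 kcal/mol. For the way back it gives an 87.7 kcal/mol reverse barrier in electronic energy at B3LYP-D3/TZVP in the gas phase (above the product as the data set optimised it on its own).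

Now we go through the items one by one. On the barrier: the blind forecast of 38.0 kcal/mol for the barrier in electronic energy at B3LYP-D3/TZVP in the gas phase (above the reactant as the data set optimised it on its own) lies 22.2 kcal/mol under the calculated value. On the bond that the formyl carbon gives up: the blind forecast of 2.10 Å for C9-C8 at the transition state is 0.45 Å longer than the calculated value. On the bond that it makes: the forecast of 2.25 Å for C4-C8 is 0.53 Å longer than the calculated value. On the position of the saddle point: the blind forecast that the transition state would be central holds: the transition state is central.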